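The forecaster had in view the drawn reaction, `C/[CH:1]=[C:7](\C)O/[N:5]=[CH:8]/N>>C[C@H:1]1[C@@H:8](N)[N:5]2O[C@@:7]21C`, with the list of bonds that change, the level and the medium. No number of the calculation was in its view. In the open chain C1 carries one methyl group and is double-bonded to C7. C7 carries the second methyl group and an oxygen atom, and that oxygen is bonded to N5. N5 is double-bonded to C8, which bears the amino group. Two bonds form, C8-C1 and C7-N5, while C7-C1 drops to a single bond and C8-N5 drops to a single bond. As drawn, the product holds a four-membered ring of C1, C8, N5 and C7, and this ring shares the C7-N5 bond with a three-membered ring of N5, the oxygen and C7.

The forecaster reasoned that the step would be a formal cycloaddition of the alkene onto the imine. It argued that two pi bonds would be traded for two sigma bonds in a very compact framework. The forecaster expected the reaction to be strongly uphill on those grounds. It concluded that the transition state would resemble the product and lie late on the path. The forecaster thought that the methyl groups and the oxygen would make the alkene electron-rich. It thought that the amino group would make C8 less electrophilic. Little polar push should then be available to ease the closure. The forecaster judged a closure of this type to be electronically unfavourable. It concluded that the barrier would be high. The forecaster pictured the lone pair on N5 as the most nucleophilic site. It expected C7-N5 to be the tighter of the two forming bonds at the transition state. Both bonds should stand well contracted from their open-chain separations.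

How high is the climb? The level is M06-2X/def2-TZVP//B3LYP-D3(BJ)/def2-SVP in the gas phase and the energies are given in electronic energy, unless something else is named; a barrier is counted from the minimum at the reactant end of the path. For this closure the calculation gives a barrier in electronic energy above the minimum at the reactant end of the path at M06-2X/def2-TZVP//B3LYP-D3(BJ)/def2-SVP in the gas phase that comes to 73.5 kcal/mol. The blind forecast of 48.0 kcal/mol for the barrier in electronic energy above the minimum at the reactant end of the path at M06-2X/def2-TZVP//B3LYP-D3(BJ)/def2-SVP in the gas phase lies 25.5 kcal/mol under the calculated value. The step comes with a reaction energy of 16.0 kcal/mol in electronic energy between the minima at the two ends of the path at M06-2X/def2-TZVP//B3LYP-D3(BJ)/def2-SVP in the gas phase. Along the path the bonds change in one stage.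

The geometry of the saddle point comes next. The optimised structure has a C8-C1 distance of 2.12 Å at the transition state. The forecast of 2.15 Å for C8-C1 is 0.03 Å longer than the calculated value and counts as a hit. For the other forming bond the same structure has a C7-N5 distance of 1.89 Å. The forecast of 1.85 Å for C7-N5 is 0.04 Å shorter than the calculated value and counts as a hit. In the finished bicycle the two new bonds reach a C8-C1 distance of 1.58 Å at the product end of the path and a C7-N5 distance of 1.46 Å.

How far have the bonds come at the saddle point? The bond orders are of Wiberg's kind, in the IAO basis and the charges are IAO charges, at B3LYP-D3(BJ)/def2-SVP. The two new bonds carry a C8-C1 bond order of 0.36 at the transition state and a C7-N5 bond order of 0.28. The other pair of bonds stands at a C7-C1 bond order of 1.23 and a C8-N5 bond order of 1.09. In terms of progress, C8-C1 stands at 38% of its change in bond order, and C7-N5 stands at 30% of its change in bond order. On average the two forming bonds stand at 34% of their change in bond order. As for the position of the saddle point along the path, the blind forecast that the transition state would be late does not hold: the saddle point is early.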